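The first thought comes from the drawing alone: `COC[N:1]=[N+:6]=[N-:3].C[C:8](C1CC1)=[CH2:9]>>COC[N:1]1[N:6]=[N:3][C@:8](C)(C2CC2)[CH2:9]1`. The forecaster reasoned that an alkyl azide with no activation was meeting an alkyl alkene with none. Before any energy is asked for, what does the drawing itself settle? The azide chain runs N1, N6, N3, and the methoxymethyl group stands on N1. The alkene joins C9, a methylene end, to C8, which carries a methyl group and a cyclopropyl ring. Two bonds form, N1-C9 and N3-C8, and a five-membered ring closes. C9-C8 drops to a single bond, and N1-N6 drops to a single bond as well.

The step drawn here, read from left to right, is a 1,3-dipolar cycloaddition of an azide to an alkene.

Partner A is `COC[N:1]=[N+:6]=[N-:3]`, which bears N1, N3 and N6, and partner B is `[CH2:9]=[C:8](C)C1CC1`, which bears C8 and C9.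

What could be said of the barrier from these structures alone? The forecaster reasoned that both partners were unactivated, so it expected a barrier set by that lack of activation. The forecaster expected donation from the cyclopropyl ring to ease the climb slightly, and it expected the quaternary centre forming at C8 to make the climb a little harder.

And the two new bonds, would they grow evenly? The forecaster reasoned that the alkyl groups and the cyclopropyl ring made the alkene electron-rich. It thought that C8 would take on partial positive character as N3 attacked. The forecaster expected N3-C8 to be the more developed bond at the transition state, and it expected N1-C9 to lag and stay longer.

Where on the path would the saddle point lie? The forecaster reasoned that bond formation would be far from complete and that the reaction would be strongly exothermic. It concluded that the transition state would sit early, closer to the reactant complex than to the finished ring.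

Each of these claims needs its own test, so the convention comes before the numbers. The setting, unless another is named: enthalpy, ωB97M-V/def2-TZVP//B3LYP-D3(BJ)/def2-SVP, the gas phase, with a barrier measured from the complex of the two partners.

The sceptic's first question concerns the shape of the path: is there one climb or several? The path runs in one stage.

Next, what does that climb cost each molecule? The electronic distortion energy of partner A at B3LYP-D3(BJ)/def2-SVP in the gas phase, 22.8 kcal/mol, is larger than that of partner B, 7.8 kcal/mol.

Which pair of frontier orbitals lies closer? The gap from the HOMO of partner A to the LUMO of partner B at B3LYP-D3(BJ)/def2-SVP, 7.7 eV, is larger than the gap from the HOMO of partner B to the LUMO of partner A at B3LYP-D3(BJ)/def2-SVP, 5.8 eV.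

How high is the saddle point, and how much does that height depend on the method chosen? The barrier in enthalpy above the complex of the two partners in the gas phase, always with the saddle point and the minima on both sides as optimised at B3LYP-D3(BJ)/def2-SVP, comes to 19.1 kcal/mol at B3LYP-D3(BJ)/def2-SVP, 21.2 kcal/mol at B3LYP/6-31G(d), 26.4 kcal/mol at M06-2X/def2-TZVP, 22.8 kcal/mol at ωB97X-D/def2-SVP and 24.4 kcal/mol at ωB97M-V/def2-TZVP. The blind forecast of 24.5 kcal/mol for the barrier in enthalpy above the complex of the two partners at ωB97M-V/def2-TZVP//B3LYP-D3(BJ)/def2-SVP in the gas phase came out 0.1 kcal/mol too high, which counts as a hit.

Past the saddle point, the path ends with a reaction energy that comes to -24.7 kcal/mol in enthalpy between the minima at the two ends of the path at ωB97M-V/def2-TZVP//B3LYP-D3(BJ)/def2-SVP in the gas phase.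

Then the geometry has to be examined, one forming bond at a time. The optimised saddle point has N1-C9 at 2.14 Å at the transition state. The forecast of 2.35 Å for N1-C9 came out 0.21 Å too long.

The second forming bond comes next, and the same structure has N3-C8 at 2.16 Å. The forecast of 2.20 Å for N3-C8 came out 0.04 Å too long, which counts as a hit.

For scale, the finished ring has N1-C9 at 1.46 Å at the product end of the path and N3-C8 at 1.50 Å.

Lengths alone leave open how much bonding is present, so a measure of bonding is needed. Bond orders are Wiberg bond orders in the IAO basis and charges are IAO charges, at B3LYP-D3(BJ)/def2-SVP.

Has charge passed between the two molecules at the saddle point? Partner B has given up 0.07 e of charge at the transition state, and partner A has taken up 0.07 e of charge at the transition state.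

How much bonding do the new contacts carry? The bond order of N1-C9 at the transition state, 0.34, and that of N3-C8, 0.34, are about the same.

What remains of the bonds that were there from the start? The saddle point has an N1-N6 bond order of 1.41 at the transition state, a C9-C8 bond order of 1.51 and an N6-N3 bond order of 2.09.

How far have the forming bonds come on the scale from reactant to product? On average the two forming bonds stand at 35% of their change in bond order.

How evenly do they share that progress? The structure has a synchronicity of 0.99 at the transition state.

One question is left, the place of the saddle point on the path. The blind forecast that the transition state would be early holds: the transition state is early.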